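`CC1NC(=C([CH:2](C=1C(=O)OC)[c:6]1n2c(sc(c2)C)[n:8][c:4]1-[c:7]1[cH:5]c(OC)c(c[c:1]1[O:3]C)[N+](=O)[O-])C(=O)OC)C`

Start with what moves: the aryl ring on C7, which carries a nitro group and methoxy groups, turns about C4-C7 against the fused bicycle of an imidazole ring and a thiazole ring. Here is the whole molecule: `CC1NC(=C([CH:2](C=1C(=O)OC)[c:6]1n2c(sc(c2)C)[n:8][c:4]1-[c:7]1[cH:5]c(OC)c(c[c:1]1[O:3]C)[N+](=O)[O-])C(=O)OC)C`. No bond forms or breaks: this is a biaryl-type turn through the plane. The bicycle holds a dihydropyridine ring at C6, attached through the ring carbon bearing H2, and ester groups sit on the ring carbons on either side of that carbon. Around C4-C7, C6 bears a branched alkyl carbon, N8 is bare, C1 bears a methoxy group and C5 bears a hydrogen. Both geometries and energies were produced by a neural network potential named OrbMol v2.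

The forecaster began with the uneven neighbours of the moving bond: on the heterocycle, C6 carried the very bulky dihydropyridine through a tetrahedral carbon while N8 offered only a lone pair, and on the aryl ring C5 held just H5 while C1 held a methoxy group whose oxygen, O3, sat near the bond with its methyl turned away. It took the flat form in question as the easier of the planar arrangements, with the small hydrogen facing the big group and the methoxy facing the bare nitrogen. It still charged that form an energy cost: H5 had to press against the dihydropyridine carbon, and the best that group could do was aim H2 in-plane toward the aryl ring, its ester-bearing arms straddling the heterocycle plane. O3 and N8 also faced each other lone pair to lone pair, though the wide exterior angles of the heterocycle eased that somewhat. Conjugation between the electron-rich heterocycle and the nitro-bearing ring was granted a little energy back at planarity, yet not enough to pay for these contacts. The forecaster therefore pictured a clearly twisted start, neither flat nor fully perpendicular. It also pictured a moderate barrier, set mainly by the contact between H5 and H2, with the repulsion between O3 and N8 on top.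

Now the calculation, geometry first. At the top of the barrier C6 faces C5 and N8 faces C1. The angle between the two ring planes goes from about 50° in the starting form to 0° at the top of the barrier and to about 50° in the final form. On the twist at the start the forecaster offered 55°, which is about 5° too wide. The torsion angle C6-C4-C7-C1 is 180° at the top of the barrier. Keep an eye on both sides of the moving bond at this point of the path. Where C6 passes C5, H2···H5 closes to 1.63 Å at the top of the barrier. At the top of the barrier, where N8 meets C1, N8···O3 is down to 2.61 Å. The angle C4-C7-C1 passes from 120° through 123° at the top of the barrier to 120°. In the starting form C4-C7 is 1.47 Å, at the top of the barrier 1.48 Å, in the final form 1.47 Å.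

On to the energy. Gas-phase electronic energy is meant, measured from the starting minimum. The turn passes through a saddle point 6.2 kcal/mol above the start. The path was followed from a single initial conformer. On the barrier the forecaster gave 7.0 kcal/mol, which is 0.8 kcal/mol too high. The potential was fitted to ωB97M-V in def2-TZVPD. The end lies at 0.4 kcal/mol against the start, which counts as level. The passage with C6 facing C1 was not computed.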